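I look at the drawing first: `C=C[C:2](C(=O)OC)=[N+:4]=[N-:5].C[C:3]#[C:1]CO>>C=C[C@:2]1(C(=O)OC)[N:4]=[N:5][C:3](C)=[C:1]1CO`. C2 carries a vinyl group and an ester group. N4 sits next to C2, and N5 ends the diazo unit. Across from them, C1 carries a hydroxymethyl group and C3 carries a methyl group. Two bonds must form: C2-C1 and N5-C3. C2-N4 drops to a single bond. C1-C3 goes from a triple to a double bond. The drawn product has a ring of five atoms: C2, N4, N5, C3 and C1.

As drawn, from left to right, this step is a 1,3-dipolar cycloaddition of a diazo compound to an alkyne.

Before any number, I set down what a forecaster would say from these structures. The forecaster reasoned that the ester and vinyl groups would make the diazo compound less reactive. It reasoned that the methyl and hydroxymethyl groups would leave the alkyne only weakly activated. The forecaster expected a moderate orbital match. It thought the lost conjugation at C2 and the new quaternary centre would push the barrier up somewhat. For the energy of the whole step, the forecaster reasoned that an alkyne pi bond and the charge separation of the diazo group would be traded for two new sigma bonds. The forecaster thought diazo compounds were high-energy species, and it expected the step to release energy. It judged that the new ring and its quaternary carbon would offset this only in part.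

I need a height now. The level is ωB97M-V/def2-TZVP//B3LYP-D3(BJ)/def2-SVP in the gas phase, the energies are given in electronic energy and a barrier is counted from the separated molecules, unless something else is named. The step faces a 20.3 kcal/mol barrier at ωB97M-V/def2-TZVP//B3LYP-D3(BJ)/def2-SVP in the gas phase, in electronic energy, above the separated molecules. On that height: the blind forecast of 20.0 kcal/mol for the barrier in electronic energy above the separated molecules at ωB97M-V/def2-TZVP//B3LYP-D3(BJ)/def2-SVP in the gas phase was 0.3 kcal/mol too low, which counts as a hit.

I commit to that saddle point and change the kind of energy. With zero-point energy I get a 21.2 kcal/mol barrier at ωB97M-V/def2-TZVP//B3LYP-D3(BJ)/def2-SVP in the gas phase, in electronic energy with zero-point energy, above the separated molecules. Going from electronic energy to electronic energy with zero-point energy at B3LYP-D3(BJ)/def2-SVP in the gas phase moves the barrier, counted from the separated molecules, by 0.9 kcal/mol: the two values count as about the same.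

The enthalpy of activation is the heat content of the saddle point minus that of the separated molecules, with the thermal motion of each included. Here I get a 20.7 kcal/mol barrier at ωB97M-V/def2-TZVP//B3LYP-D3(BJ)/def2-SVP in the gas phase, in enthalpy, above the separated molecules.

Now free energy, and I take the harmonic treatment: that yields a 35.1 kcal/mol barrier at ωB97M-V/def2-TZVP//B3LYP-D3(BJ)/def2-SVP in the gas phase, in free energy (harmonic, 1 atm), above the separated molecules. Going from electronic energy to free energy (harmonic, 1 atm) at B3LYP-D3(BJ)/def2-SVP in the gas phase raises the barrier, counted from the separated molecules, by 14.8 kcal/mol. Treating the low modes after Grimme, I land on a 35.3 kcal/mol barrier at ωB97M-V/def2-TZVP//B3LYP-D3(BJ)/def2-SVP in the gas phase, in free energy (low modes after Grimme, 1 atm), above the separated molecules.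

The standard state is the last switch. The harmonic treatment now yields a 33.2 kcal/mol barrier at ωB97M-V/def2-TZVP//B3LYP-D3(BJ)/def2-SVP in the gas phase, in free energy (harmonic, 1 M), above the separated molecules. The Grimme treatment yields a 33.4 kcal/mol barrier at ωB97M-V/def2-TZVP//B3LYP-D3(BJ)/def2-SVP in the gas phase, in free energy (low modes after Grimme, 1 M), above the separated molecules.

Now I ask where the step leads. The step shows a -36.8 kcal/mol reaction energy at ωB97M-V/def2-TZVP//B3LYP-D3(BJ)/def2-SVP in the gas phase, in electronic energy, between the minima at the two ends of the path. I also note a -31.2 kcal/mol reaction energy at B3LYP-D3(BJ)/def2-SVP in the gas phase, in electronic energy, between the minima at the two ends of the path. I finish with a -45.3 kcal/mol reaction energy at ωB97M-V/def2-TZVP//B3LYP-D3(BJ)/def2-SVP in the gas phase, in electronic energy, between the separate, relaxed molecules of the two sides. The blind forecast of -40.0 kcal/mol for the reaction energy in electronic energy between the separate, relaxed molecules of the two sides at ωB97M-V/def2-TZVP//B3LYP-D3(BJ)/def2-SVP in the gas phase was 5.3 kcal/mol too high.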